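How far along its path does the saddle point of this step lie, how does that go with the reaction energy, and does this step stand with its class?

Answer, beginning with the groups in the reactant `O=[S:6]1(=O)[CH2:8][CH:7]=[CH:9][C:1](c2ccc(F)cc2)=[CH:2][CH2:10]1`. C8 and C10 sit directly on sulfur S6, and each of these two methylene carbons carries two hydrogens. S6 itself carries two oxygens, each drawn with a double bond, and its only carbon neighbours are C8 and C10. Next to C8 stands C7, and next to C10 stands C2; each bears one hydrogen. C9, the neighbour of C7, also bears one hydrogen. C1 lies between C9 and C2 and carries the para-fluorophenyl group, the one substituent on the carbon frame. The fluorine stands on that phenyl ring, para to the carbon joined to C1.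

The ring of the reactant has seven atoms: going round it from sulfur, one meets S6, C8, C7, C9, C1, C2 and C10, and then S6 again. C7-C9 and C1-C2 are drawn double, and C9-C1 between them is drawn single.

The reaction as drawn is `O=[S:6]1(=O)[CH2:8][CH:7]=[CH:9][C:1](c2ccc(F)cc2)=[CH:2][CH2:10]1>>O=[S:6]=O.Fc1ccc(/[C:1](=[CH:9]/[CH:7]=[CH2:8])[CH:2]=[CH2:10])cc1`.

The step drawn here, read from left to right, is a cheletropic loss of sulfur dioxide from a 2,7-dihydrothiepine 1,1-dioxide to a hexa-1,3,5-triene whose middle double bond is cis along the chain.

Two bonds break, C8-S6 and C10-S6, and both end at S6. Sulfur leaves the ring with its two oxygens as sulfur dioxide, `O=S=O`. The six carbons that remain make an open chain, `[CH2:8]=[CH:7]/[CH:9]=[C:1](\[CH:2]=[CH2:10])c1ccc(F)cc1`, which runs C8, C7, C9, C1, C2, C10. Along this chain the drawing changes at each link: C8-C7 rises to a double bond, C9-C1 rises to a double bond and C2-C10 rises to a double bond, whereas C7-C9 drops to a single bond and C1-C2 drops to a single bond. C8 and C10, the carbons that lose sulfur, become the two methylene ends of the chain. C1 keeps the para-fluorophenyl group and now stands in the middle double bond, C9-C1, with C2 as its other chain neighbour.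

Counted from the minimum at the reactant end of the path, the energies are electronic, at B3LYP-D3(BJ)/def2-SVP in the gas phase; how far a bond has come is measured by the share made of its change in Wiberg bond order from end to end of the path.

23.3 kcal/mol up to the saddle point, +5.9 kcal/mol from end to end of the path.

The saddle point has C8-S6 at 2.24 Å (bond order 0.34) and C10-S6 at 2.53 Å (bond order 0.19).

65%: so far, on the mean, the two breaking bonds have come at the saddle point; over 106 steps of the class, computed alike, the median is 64%, and the middle eight tenths run from 59% to 67%: this step lies inside that span.

These steps split at their median reaction energy, +12.3 kcal/mol: the less uphill half has its saddle points at a median of 63%, the other half at 65%: 2 points apart, the less uphill half the less far along, but step by step the tie is weak (a correlation of +0.47 between reaction energy and progress; under +0.50): in this class the two halves do not part clearly; this step is of the less uphill half.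

Three classes computed alike, in the order of their median reaction energies, each with that median and with the median of how far the bonds have come at its saddle points: an allylboration of an aldehyde, 88 steps: -35.9 kcal/mol, 38%; a 1,3-dipolar cycloaddition of a sulfine (a thiocarbonyl oxide) to an alkene, 511 steps: -32.1 kcal/mol, 37%; this step's class, 106 steps: +12.3 kcal/mol, 64%.

In this step's class the bonds have come within 5 points of the class's median in eight of ten or more of the steps: so much to allow for on a next step of the class. On the same geometries the more reliable ωB97M-V/def2-TZVP gives this step a barrier of 40.2 kcal/mol and a reaction energy of +18.1 kcal/mol. At ωB97M-V/def2-TZVP the median reaction energy for this step's class would be about +22 kcal/mol in place of +12.3 kcal/mol. At ωB97M-V/def2-TZVP the median reaction energy for the 1,3-dipolar cycloaddition of a sulfine to an alkene would be about -28 kcal/mol in place of -32.1 kcal/mol.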